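In `C[N-:4][N+:1]#[C:5]C(F)(F)F.C[C@@H](C(F)(F)F)[CH:9]=[O:6]>>C[C@@H](C(F)(F)F)[C@@H:9]1[N:4](C)[N:1]=[C:5](C(F)(F)F)[O:6]1`, C5-O6 and N4-C9 have to be made, but what else has to change between these atoms, and how high is the barrier of this step?

The step drawn here, read from left to right, is a 1,3-dipolar cycloaddition of a nitrile imine to a carbonyl group.

Take the two molecules in turn. The first, `C[N-:4][N+:1]#[C:5]C(F)(F)F`, offers a chain of three reacting atoms: N4, N1 and C5. N4 carries a methyl group and the formal negative charge. N1 carries the formal positive charge and is joined to C5 by a triple bond. C5 carries a trifluoromethyl group. The second molecule, `C[C@H]([CH:9]=[O:6])C(F)(F)F`, is an aldehyde. Its C9 is double-bonded to O6 and bears one hydrogen and a side chain, a stereocentre with a methyl group, a trifluoromethyl group and a hydrogen.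

The two ends of the chain meet the two ends of the carbonyl group: N4 bonds to C9, and C5 bonds to O6. The drawing shows no pair of bonded atoms coming apart. O6-C9 drops to a single bond in the same step, and C5-N1, triple in the drawing of the reactant, is a double bond in the product. What is new in the product is a neutral five-membered ring of O6, C5, N1, N4 and C9. C9 is now a stereocentre of its own, bearing O6, N4, a hydrogen and the side chain.

The geometries come from B3LYP-D3(BJ)/def2-SVP; the barriers, electronic energies in the gas phase, count from the separated molecules. This step's barrier is 2.0 kcal/mol at B3LYP-D3(BJ)/def2-SVP and 7.4 kcal/mol at B3LYP-D3(BJ)/def2-TZVP: it moves by +5.4 kcal/mol. For that change the class's median is +3.1 kcal/mol over 46 steps computed alike; eight of ten lie between +2.4 kcal/mol and +5.0 kcal/mol; this step lies over the upper end of that span. An estimate for a next step of the class computed alike: its barrier at B3LYP-D3(BJ)/def2-SVP and the class's median on top, 1.9 kcal/mol either way, for the barrier at B3LYP-D3(BJ)/def2-TZVP; eight of ten or more of the counted steps bear that out. For this step the sum of 2.0 kcal/mol and the median is 5.1 kcal/mol; the barrier at B3LYP-D3(BJ)/def2-TZVP is 7.4 kcal/mol, 2.3 kcal/mol away, outside the allowance; without the median the distance is 5.4 kcal/mol. The 46 steps counted include this step.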